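Look at the two molecules the way the forecaster did, with nothing but the drawings in hand. The forecaster pictured a three-nitrogen unit adding across a carbon-carbon double bond so that a five-membered ring would close through a single transition state. The forecaster reasoned that the two ends of the alkene would be electronically unlike, since the amide carbonyl should pull density out of the double bond. It reasoned that the terminal methylene carbon would be the electrophilic site and that the carbon next to the carbonyl would stay comparatively rich in electrons. On the other molecule the forecaster mistook the terminal nitrogen for the nucleophilic end, which in an azide is the substituted nitrogen, and wrongly thought the nitrogen carrying the cyanomethyl group would be the poorer one. On that mistaken premise, the pairing asked about was, to the forecaster, a less obvious donor-acceptor match, and it expected unequal lengths for the two new bonds at the saddle point. For the barrier the forecaster argued that such additions should be intrinsically slow. It thought the cyano group would weaken the donor ability of its molecule and that the dimethylamide should be a weaker acceptor than an ester. The saddle point, it guessed, would lie at a central position along the path.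

Now let us name things properly. In what follows, partner A is `N#CC[N:2]=[N+:3]=[N-:6]`, which bears N2, N3 and N6, and partner B is `[CH2:7]=[CH:8]C(=O)N(C)C`, which bears C7 and C8. What do the drawings themselves tell you? N2-C7 forms and N6-C8 forms, and the product `CN(C)C(=O)[C@H]1CN(CC#N)N=N1` carries the ring that these two bonds close. The reacting atoms make a ring of five atoms at the transition state, with the amide carbonyl s-cis to the reacting C7-C8 double bond, and the path runs in one stage.

Where do the two new bonds stand at the saddle point? Take the bond to the methylene end; the optimised structure has N2-C7 measuring 2.03 Å at the transition state. The forecast of 2.15 Å for N2-C7 came out 0.12 Å too long, which counts as a hit. Then turn to the carbon beside the carbonyl, where you find N6-C8 measuring 2.25 Å. On this second distance, the forecast of 2.32 Å for N6-C8 came out 0.07 Å too long, which counts as a hit. For scale, the finished ring shows N2-C7 measuring 1.47 Å at the product end of the path and N6-C8 measuring 1.49 Å.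

How much does it cost to bring the molecules into this shape? You need a convention for the energies here: unless something else is named, an energy here is an electronic energy at ωB97M-V/def2-TZVP on geometries from B3LYP-D3(BJ)/def2-SVP in the gas phase, and a barrier is counted from the complex of the two partners. Splitting the climb into its parts, the 21.3 kcal/mol of electronic energy to distort partner A, the 7.3 kcal/mol of electronic energy to distort partner B and the electronic interaction energy of -21.1 kcal/mol between them add up to the barrier of 7.5 kcal/mol in electronic energy above the separated molecules at B3LYP-D3(BJ)/def2-SVP in the gas phase. That figure counts from molecules held apart, and you want the climb from the complex as well. Several functionals were tried on the same geometries, among them a barrier in electronic energy above the complex of the two partners at PBE0-D3(BJ)/def2-TZVP//B3LYP-D3(BJ)/def2-SVP in the gas phase that comes to 20.1 kcal/mol. Another of them yields a barrier in electronic energy above the complex of the two partners at M06-2X/def2-TZVP//B3LYP-D3(BJ)/def2-SVP in the gas phase that comes to 24.3 kcal/mol. The reference method of this lecture arrives at a barrier in electronic energy above the complex of the two partners at ωB97M-V/def2-TZVP//B3LYP-D3(BJ)/def2-SVP in the gas phase that comes to 22.8 kcal/mol. The blind forecast of 22.0 kcal/mol for the barrier in electronic energy above the complex of the two partners at ωB97M-V/def2-TZVP//B3LYP-D3(BJ)/def2-SVP in the gas phase came out 0.8 kcal/mol too low, which counts as a hit. Beyond the saddle point the path ends with a reaction energy of -22.6 kcal/mol in electronic energy between the minima at the two ends of the path at ωB97M-V/def2-TZVP//B3LYP-D3(BJ)/def2-SVP in the gas phase.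

One question is left: how far along is the bonding at the top? A word on terms: by bond order is meant the Wiberg bond order in the IAO basis, by charge the IAO charge, at B3LYP-D3(BJ)/def2-SVP. For the two new bonds, N2-C7 has made 42% of its change in bond order at the transition state, and N6-C8 has made 32% of its change in bond order. Across the pair, the two forming bonds have made 37% of their change in bond order on average. As for the place of the saddle point on the path, the blind forecast that the transition state would be central does not hold: the saddle point is early.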